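The bonds of this step change in a ring of five atoms at the saddle point, and the labels of the drawn reaction name them: `CC[C:2]#[N+:9][O-:7].Fc1ccc([CH:3]=[O:5])cc1>>CC[C:2]1=[N:9][O:7][C@@H:3](c2ccc(F)cc2)[O:5]1`. C2, N9 and O7 belong to `CC[C:2]#[N+:9][O-:7]`, where C2 carries the ethyl group, N9 carries a formal positive charge and O7 a formal negative charge. C3 and O5 belong to `[O:5]=[CH:3]c1ccc(F)cc1`, where C3 carries a hydrogen and the fluorinated benzene ring. Two bonds form: C2-O5 and O7-C3. They link the two molecules at both ends and give `CC[C:2]1=[N:9][O:7][C@@H:3](c2ccc(F)cc2)[O:5]1`, a neutral ring with no formal charges. O5-C3 drops to a single bond. C2-N9 is drawn as a triple bond on the left and a double bond on the right. The step drawn here, read from left to right, is a 1,3-dipolar cycloaddition of a nitrile oxide to a carbonyl group.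

The saddle point and the minima on both sides were optimised at B3LYP-D3(BJ)/def2-SVP. The other levels here are single points on those structures. How high is the barrier to this ring closure, how much energy separates the two sides, and how far do these numbers differ from level to level? The level is B3LYP-D3(BJ)/def2-SVP in the gas phase, the energies are given in electronic energy and a barrier is counted from the separated molecules, unless something else is named. The geometry's own level gives a barrier of 8.9 kcal/mol above the separated molecules, in electronic energy at B3LYP-D3(BJ)/def2-SVP in the gas phase. For the two sides, the calculation has a reaction energy of -29.5 kcal/mol between the separate, relaxed molecules of the two sides, in electronic energy at B3LYP-D3(BJ)/def2-SVP in the gas phase.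

The next level changes the basis set alone and keeps the structures. It gives a barrier of 11.4 kcal/mol above the separated molecules, in electronic energy at B3LYP-D3(BJ)/def2-TZVP//B3LYP-D3(BJ)/def2-SVP in the gas phase. The two sides now stand at a reaction energy of -25.8 kcal/mol between the separate, relaxed molecules of the two sides, in electronic energy at B3LYP-D3(BJ)/def2-TZVP//B3LYP-D3(BJ)/def2-SVP in the gas phase. From B3LYP-D3(BJ)/def2-SVP to B3LYP-D3(BJ)/def2-TZVP//B3LYP-D3(BJ)/def2-SVP the barrier, counted from the separated molecules, rises by 2.5 kcal/mol; both barriers are in electronic energy in the gas phase.

The third level, ωB97X-D/6-311+G(d,p), has another functional and another basis set. Its single points yield a barrier of 13.3 kcal/mol above the separated molecules, in electronic energy at ωB97X-D/6-311+G(d,p)//B3LYP-D3(BJ)/def2-SVP in the gas phase. Between the two sides lies a reaction energy of -32.2 kcal/mol between the separate, relaxed molecules of the two sides, in electronic energy at ωB97X-D/6-311+G(d,p)//B3LYP-D3(BJ)/def2-SVP in the gas phase. From B3LYP-D3(BJ)/def2-SVP to ωB97X-D/6-311+G(d,p)//B3LYP-D3(BJ)/def2-SVP the barrier, counted from the separated molecules, rises by 4.4 kcal/mol; both barriers are in electronic energy in the gas phase.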